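`N#[C:4][N:1](O)[CH:2]=[O:8]`

Three groups sit on N1 in `N#[C:4][N:1](O)[CH:2]=[O:8]>>N#[C:4][O:8]/[CH:2]=[N:1]/O`: a hydroxyl group, a cyano group with its carbon C4, and a formyl group with its carbon C2. The class of this step gathers steps that start from one molecule, drawn from two public data sets and recomputed alike, in each of which, as here, a carbon-oxygen bond forms, a carbon-nitrogen bond breaks, a carbon-nitrogen single bond becomes a double bond and a carbon-oxygen double bond becomes a single bond. The sorting looks at the changing bonds and at which of them share an atom, at nothing beyond in the molecule; the members hold up to 10 non-hydrogen atoms.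

What do the other reacting atoms carry? C2 bears one hydrogen beside its double bond to O8, and C4 ends in a triple bond to a terminal nitrogen. O8 is bonded to C2 alone. The reactant is a formamide with no hydrogen on its nitrogen, an open chain free of formal charges.

Which bonds change? The cyano group exchanges one partner for another: C4-O8 forms and N1-C4 breaks. Along the backbone, C2-O8 drops to a single bond and N1-C2 rises to a double bond.

How are the reacting atoms linked at the saddle point? There N1, C2, O8 and C4 form a ring of four atoms.

What is new in the product `N#[C:4][O:8]/[CH:2]=[N:1]/O`? O8 now bears the cyano group and links C2 to C4 through two single bonds. N1 now bears its hydroxyl group and a double bond to C2.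

Barriers from the minimum at the reactant end of the path, in electronic energy, in the gas phase, on geometries optimised at B3LYP-D3(BJ)/def2-SVP. Between B3LYP-D3(BJ)/def2-SVP and ωB97M-V/def2-TZVP this step's barrier moves by -1.8 kcal/mol: from 56.5 kcal/mol to 54.7 kcal/mol. For that change the class's median is -1.3 kcal/mol over 122 steps computed alike; eight of ten lie between -2.6 kcal/mol and +2.0 kcal/mol; this step lies inside that span. Here the allowance outweighs the class's median move, -1.3 kcal/mol; for a next step computed alike expect the barrier at ωB97M-V/def2-TZVP within 3.3 kcal/mol of its barrier at B3LYP-D3(BJ)/def2-SVP plus the class's median: of the steps counted, eight of ten or more bear that out. If nothing is added, this step's barrier at B3LYP-D3(BJ)/def2-SVP is 1.8 kcal/mol off the one at ωB97M-V/def2-TZVP; the class's median added gives a sum of 55.2 kcal/mol, 0.5 kcal/mol away: within the allowance. This step is itself among the 122 steps counted.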